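`C=C1O[CH2:8][N+:3]1(C)[O-:7]`

On the reacting atoms as drawn, N3 bears a methyl group and O7, and C8 bears two hydrogens and the ring oxygen: `C=C1O[CH2:8][N+:3]1(C)[O-:7]>>C=C1O[CH2:8][O:7][N:3]1C`. What changes in this step is this: a carbon-oxygen bond forms and a carbon-nitrogen bond breaks; the class of this step holds steps that start from one molecule, taken from a public data set and computed anew, that share one pattern of such changes with it. The sorting looks at the changing bonds and at which of them share an atom, at nothing beyond in the molecule; the members hold up to 10 non-hydrogen atoms. The reactant is a four-membered ring made of N3, C8, the ring oxygen and one further ring carbon. That further carbon carries an exocyclic methylene through a carbon-carbon double bond, and its two ring bonds go to the ring oxygen and to N3. N3 has four single bonds, to the methyl carbon, O7, C8 and the doubly bonded ring carbon, and it carries a formal positive charge. O7 is singly bonded to N3 and carries a formal negative charge, and the molecule as a whole has no net charge. C8 stands between N3 and the ring oxygen, with a heteroatom on each side. In the step, C8-O7 forms and C8-N3 breaks. Both changing bonds meet at C8, which exchanges N3 for O7 as a bonding partner. New in the product is a five-membered ring, with O7 now linking C8 and N3. C8 now bears two oxygens, and N3 and O7 carry no formal charge. Counted from the minimum at the reactant end of the path: electronic energies, gas phase, geometries from B3LYP-D3(BJ)/def2-SVP throughout. +0.3 kcal/mol: by so much this step's barrier moves from B3LYP/def2-SVP, 44.0 kcal/mol, to B3LYP-D3(BJ)/def2-SVP, 44.3 kcal/mol. Over 145 steps of the class, computed alike, that change has a median of +0.8 kcal/mol; its middle eight tenths run from +0.2 kcal/mol to +1.2 kcal/mol: this step lies inside that span. Take the barrier at B3LYP/def2-SVP of a next step computed alike and add the median of its class; the barrier at B3LYP-D3(BJ)/def2-SVP should lie within 0.6 kcal/mol of that: in the class itself that held for eight of ten or more of the steps. With nothing added this step's barriers at B3LYP/def2-SVP and at B3LYP-D3(BJ)/def2-SVP lie 0.3 kcal/mol apart; adding the median gives 44.8 kcal/mol and leaves 0.5 kcal/mol: within the allowance; on this step the median added makes the miss larger, not smaller. This step is one of the 145 steps counted.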